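In the step `FC(F)(F)[C:6]#[N+:7][O-:3].COC(=O)[C:2]1=[CH:1]C(=O)C=CC1=O>>COC(=O)[C@@:2]12C(=O)C=CC(=O)[C@@H:1]1[C:6](C(F)(F)F)=[N:7][O:3]2`, a trifluoromethyl group sits on C6, which is joined through N7 to O3; N7 carries a formal positive charge and O3 a formal negative one. The other reactant is a six-membered ring in which the ester group sits on C2, C1 carries a hydrogen, and each of these two atoms has a ring carbonyl group as its neighbour. Two bonds form, C6-C1 and O3-C2, while C1-C2 drops to a single bond and C6-N7 drops from a triple to a double bond. C6, C1, C2, O3 and N7 then make up a new five-membered ring, fused to the six-membered one.

The step drawn here, read from left to right, is a 1,3-dipolar cycloaddition of a nitrile oxide to an alkene.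

How high is the barrier of this step? Which energy is meant, and from which zero is it counted? How far apart do the numbers for this one saddle point lie?

As a convention for the discussion, energies are given in electronic energy at ωB97M-V/def2-TZVP//B3LYP-D3(BJ)/def2-SVP in the gas phase, unless something else is named, and a barrier is counted from the separated molecules. On that footing the step has a barrier in electronic energy above the separated molecules at ωB97M-V/def2-TZVP//B3LYP-D3(BJ)/def2-SVP in the gas phase that comes to 8.4 kcal/mol.

The kinds of energy can now be taken in turn. With the zero-point term included, the calculation finds a barrier in electronic energy with zero-point energy above the separated molecules at ωB97M-V/def2-TZVP//B3LYP-D3(BJ)/def2-SVP in the gas phase that comes to 8.8 kcal/mol.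

The enthalpy of activation is the difference in enthalpy between the transition state and the starting point of the count, with thermal energy and the pressure-volume term included.

For this quantity the step shows a barrier in enthalpy above the separated molecules at ωB97M-V/def2-TZVP//B3LYP-D3(BJ)/def2-SVP in the gas phase that comes to 8.5 kcal/mol. The next kind of energy brings a barrier in free energy (harmonic, 1 atm) above the separated molecules at ωB97M-V/def2-TZVP//B3LYP-D3(BJ)/def2-SVP in the gas phase that comes to 22.7 kcal/mol. Going from electronic energy to free energy (harmonic, 1 atm) at B3LYP-D3(BJ)/def2-SVP in the gas phase raises the barrier, counted from the separated molecules, by 14.3 kcal/mol.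

The treatment of the low modes is the next choice, and it yields a barrier in free energy (low modes after Grimme, 1 atm) above the separated molecules at ωB97M-V/def2-TZVP//B3LYP-D3(BJ)/def2-SVP in the gas phase that comes to 23.3 kcal/mol. The standard state comes after that, with a barrier in free energy (harmonic, 1 M) above the separated molecules at ωB97M-V/def2-TZVP//B3LYP-D3(BJ)/def2-SVP in the gas phase that comes to 20.8 kcal/mol. Both choices applied at once give a barrier in free energy (low modes after Grimme, 1 M) above the separated molecules at ωB97M-V/def2-TZVP//B3LYP-D3(BJ)/def2-SVP in the gas phase that comes to 21.4 kcal/mol.

From where is the barrier counted?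

Counted from the complex of the two partners the barrier in electronic energy at B3LYP-D3(BJ)/def2-SVP in the gas phase is 7.9 kcal/mol higher than counted from the separated molecules. Keep basis-set superposition in mind: with a double-zeta basis, partners that sit close use each other's basis functions, so the complex and the saddle point both come out a few kcal/mol too low relative to the separated molecules.

A second count of the same saddle point gives a barrier in electronic energy above the complex of the two partners at ωB97M-V/def2-TZVP//B3LYP-D3(BJ)/def2-SVP in the gas phase that comes to 13.6 kcal/mol. From the same zero, the calculation places the saddle point at a barrier in free energy (harmonic, 1 atm) above the complex of the two partners at ωB97M-V/def2-TZVP//B3LYP-D3(BJ)/def2-SVP in the gas phase that comes to 16.9 kcal/mol.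

Where does the step lead? The path ends in the fused product `COC(=O)[C@]12ON=C(C(F)(F)F)[C@H]1C(=O)C=CC2=O`.

The step shows a reaction energy in electronic energy between the minima at the two ends of the path at B3LYP-D3(BJ)/def2-SVP in the gas phase that comes to -31.3 kcal/mol. The step has a reaction energy in electronic energy between the minima at the two ends of the path at ωB97M-V/def2-TZVP//B3LYP-D3(BJ)/def2-SVP in the gas phase that comes to -42.1 kcal/mol.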